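A: The forecaster thought first of a ring closure on seeing `Br[C:3](/[CH:7]=[CH:9]\[CH:5]=[CH2:1])=[CH2:4]`. The chain has three double bonds in conjugation, and its two methylene ends are C1 and C4.
B: What does the drawn product show?
A: The drawn product `Br[C:3]1=[CH:7][CH:9]=[CH:5][CH2:1][CH2:4]1` is a six-membered ring. C1-C4 forms. C1-C5, C9-C7 and C3-C4 each drop to a single bond, while C5-C9 and C7-C3 each rise to a double bond. The bromine stays on C3.
B: How did the forecaster get from there to a barrier?
A: The forecaster reasoned that the electrons would move in one pericyclic event. It thought that the chain would have to coil up so that the ends could meet. The forecaster assumed that the lowest minimum of the reactant would be an extended form. The barrier was therefore expected to hold the cost of coiling as well as the intrinsic cost of the closure.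
B: And the bromine?
A: The forecaster judged that the bromine should change the barrier only marginally, and it thought that any effect would be a slight lowering. To the forecaster, a substituent on an inner carbon that stays trigonal would have little to say at the ends.
B: What about the geometry at the saddle point?
A: The forecaster expected the new bond to be still long there. It reasoned that the electronic reorganisation would be midway while the geometry would remain distant from the product, so it guessed a central transition state.
B: Then to the calculation. What does the path look like?
A: In the calculation the path has a single stage. The optimised saddle point has a C1-C4 distance of 2.28 Å at the transition state, and the same contact ends as a C1-C4 distance of 1.54 Å at the product end of the path.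
B: How does the estimate of that distance stand?
A: The blind forecast of 2.15 Å for C1-C4 at the transition state is 0.13 Å shorter than the calculated value and counts as a hit.
B: I want bond orders next. By which definition?
A: Throughout, bond orders are Wiberg bond orders in the IAO basis and charges are IAO charges, at B3LYP-D3(BJ)/def2-SVP. The closing contact shows a C1-C4 bond order of 0.41 at the transition state, and C1-C4 has covered 41% of the way to its product bond order.
B: And the five bonds of the chain?
A: Three of them show a C1-C5 bond order of 1.48, a C9-C7 bond order of 1.43 and a C3-C4 bond order of 1.47. The remaining two show a C5-C9 bond order of 1.42 and a C7-C3 bond order of 1.41.
B: Do the two ends take up charge on the way?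
A: One end is C1 with a charge of -0.26 e at the reactant end of the path and C1 with a charge of -0.26 e at the transition state. The other end is C4 with a charge of -0.29 e at the reactant end of the path and C4 with a charge of -0.28 e at the transition state.
B: Where on the path does that put the saddle point?
A: On that question, the blind forecast that the transition state would be central holds: the saddle point is central.
B: Now the energies. What is the convention?
A: For all of them, barriers are counted from the reactant at its lowest located minimum; unless something else is named they are given in free energy (harmonic, 1 atm), in the gas phase, at ωB97X-D/def2-TZVP//B3LYP-D3(BJ)/def2-SVP. The closure comes with a -18.9 kcal/mol reaction energy in free energy (harmonic, 1 atm) between the separate, relaxed molecules of the two sides at ωB97X-D/def2-TZVP//B3LYP-D3(BJ)/def2-SVP in the gas phase.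
B: Does a surrounding medium touch the barrier?
A: For the polar medium, going from the gas phase to a conductor-like polarizable continuum model of acetonitrile at B3LYP-D3(BJ)/def2-SVP, in electronic energy, moves the barrier, counted from the reactant at its lowest located minimum, by 0.3 kcal/mol, which counts as about the same. For the other medium, going from the gas phase to the SMD (solvation model based on density) continuum model of toluene at B3LYP-D3(BJ)/def2-SVP, in electronic energy, moves the barrier, counted from the reactant at its lowest located minimum, by 0.8 kcal/mol, which counts as about the same.
B: How does the choice of functional show in the barrier?
A: The geometry level itself gives a 25.1 kcal/mol barrier in free energy (harmonic, 1 atm) above the reactant at its lowest located minimum at B3LYP-D3(BJ)/def2-SVP in the gas phase. A second functional gives a 28.5 kcal/mol barrier in free energy (harmonic, 1 atm) above the reactant at its lowest located minimum at M06-2X/def2-TZVP//B3LYP-D3(BJ)/def2-SVP in the gas phase.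
B: And the reference value?
A: The climb comes out as a 28.6 kcal/mol barrier in free energy (harmonic, 1 atm) above the reactant at its lowest located minimum at ωB97X-D/def2-TZVP//B3LYP-D3(BJ)/def2-SVP in the gas phase.
B: Which leaves the estimate of the barrier.
A: The blind forecast of 32.0 kcal/mol for the barrier in free energy (harmonic, 1 atm) above the reactant at its lowest located minimum at ωB97X-D/def2-TZVP//B3LYP-D3(BJ)/def2-SVP in the gas phase lies 3.4 kcal/mol over the calculated value.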